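`COC(=O)[C:1]1=[C:3](c2ccccc2F)[N:9](C)[C:5](=[O:8])[C:7]1=[O:6]>>COC(=O)[C:1](/[C:3](c1ccccc1F)=[N:9]/C)=[C:7]=[O:6].[C-:5]#[O+:8]`

`CCC[C:3]1=[C:1](C(=O)OC)[C:7](=[O:6])[C:5](=[O:8])[N:9]1C>>CCC/[C:3]([C:1](C(=O)OC)=[C:7]=[O:6])=[N:9]\C.[C-:5]#[O+:8]`

Read from left to right, both reactions drawn here are of one class: each is a loss of carbon monoxide from a pyrrole-2,3-dione to an imidoylketene.

In both the 2-fluorophenyl member and the propyl member, the reactant is built on the same five-membered ring. Its atoms are C1, C3, N9, C5 and C7, in that sequence around the ring. C1 and C3 are joined by a double bond. C5 carries the carbonyl oxygen O8, C7 carries the carbonyl oxygen O6, and these two carbonyl carbons are bonded to each other. N9 bears a methyl group and C1 bears a methyl ester group in both members. The same two bonds break in both reactions: N9-C5 and C5-C7. C5 leaves the ring with O8 as carbon monoxide, and the ring opens. In the same step, N9-C3 rises to a double bond, C1-C3 drops to a single bond, C7-C1 rises to a double bond, and C5-O8 rises to a triple bond. The second product is an open chain: an imine unit of C3 and N9, joined through C1 to a ketene unit of C1, C7 and O6, with the ester group on C1. The one group that is changed stands on C3. In the 2-fluorophenyl member it is a benzene ring with fluorine on the carbon next to the point of attachment; in the propyl member it is a straight chain of three carbons. C3 is an end of no breaking bond, but it stands next to N9, where a breaking bond ends, and its own two ring bonds change order.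

Two barriers that lie 1.0 kcal/mol or less apart count as too close to call; the two barriers have the same kind of zero: the reactant at its lowest located minimum; no structure is optimised anew in the solvent model: the geometries are the gas-phase ones; the numbers compared are electronic energies at B3LYP-D3(BJ)/def2-SVP.

The barriers in the gas phase are 45.4 kcal/mol for the 2-fluorophenyl member and 48.4 kcal/mol for the propyl member: the 2-fluorophenyl member has the lower barrier, by 3.0 kcal/mol.

For the 2-fluorophenyl member the barrier in a conductor-like polarizable continuum model of toluene is 48.7 kcal/mol, for the propyl member it is 52.0 kcal/mol: the 2-fluorophenyl member has the lower barrier, by 3.3 kcal/mol.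

Going from the gas phase to the conductor-like model of toluene, the barrier of the 2-fluorophenyl member moves by +3.3 kcal/mol, that of the propyl member by +3.6 kcal/mol; the gap, the propyl member's barrier less the 2-fluorophenyl member's, goes from +3.0 kcal/mol to +3.3 kcal/mol: a move of 0.3 kcal/mol.

Across 252 counted pairs of 158 reactions in this class, a single barrier moves by a median of 2.8 kcal/mol, the gap of a pair by a median of 0.3 kcal/mol, signs left aside; eight of ten gaps stay within 0.7 kcal/mol; taken over the 186 pairs whose gap is called in the gas phase: the same order in the conductor-like model of toluene in 181, the other order in none, too close to call in 5; the class's count takes in this pair too.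

For a further pair of this class, the gap in the conductor-like model of toluene is estimated as the gap in the gas phase, plus or minus 0.7 kcal/mol in eight cases of ten; the barriers themselves move at least twice as far: 2.8 kcal/mol in the median against 0.3 kcal/mol; what is counted is what the change of medium does to a pair's gap, not the error of the continuum model.

With 0.3 kcal/mol, the move of this pair's gap lies within the allowance of 0.7 kcal/mol; the 2-fluorophenyl member has the lower barrier in the gas phase and in the conductor-like model of toluene alike: the order holds.

How often such an estimate holds was counted on some computed cases of the class; for further cases it may hold less often.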